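The bonds that have to break in `O=[C:9]1[CH2:1][C@@H:4](c2ccccc2F)[O:6]1>>O=[C:9]=[O:6].Fc1ccccc1[CH:4]=[CH2:1]` are C1-C9 and C4-O6. The step drawn here, read from left to right, is a loss of carbon dioxide from a beta-lactone ([2+2] cycloreversion to an alkene). The reactant, `O=[C:9]1[CH2:1][C@@H:4](c2ccccc2F)[O:6]1`, is a four-membered ring with one oxygen in it. In that ring, C9 is joined to C1 and O6, and C4 is joined to C1 and O6 as well. C9 is a carbonyl carbon, with a doubly bonded oxygen outside the ring. C1 is a methylene carbon with two hydrogens. C4 carries one hydrogen and a benzene ring, and that benzene ring has a fluorine on the carbon next to the point of attachment. C4 is the one stereocentre of the molecule, drawn as a single enantiomer. Two molecules stand on the product side. One is carbon dioxide, `O=[C:9]=[O:6]`, in which C9 holds O6 and the carbonyl oxygen, each by a double bond. O6-C9 rises to a double bond. The other is the alkene `[CH2:1]=[CH:4]c1ccccc1F`, a styrene with the same fluorine on its benzene ring. This alkene has no stereocentre: C4 now carries the benzene ring and one hydrogen, and C1 is its terminal methylene end. C1-C4 rises to a double bond. All energies are electronic energies in the gas phase; each reaction energy is taken between the separate, relaxed molecules of the two sides; both levels are run on one set of geometries, from B3LYP-D3(BJ)/def2-SVP. For this step the calculation gives a reaction energy of -10.8 kcal/mol at B3LYP-D3(BJ)/def2-SVP and of -8.9 kcal/mol at ωB97M-V/def2-TZVP, a shift of +1.9 kcal/mol. Among the 172 steps counted for this class, the median shift is +1.2 kcal/mol, with eight of ten between +0.3 kcal/mol and +1.7 kcal/mol; this step, one of those counted, lies over that span. With a further step of this class in hand, the reaction energy at ωB97M-V/def2-TZVP is estimated as the one at B3LYP-D3(BJ)/def2-SVP plus 1.2 kcal/mol, usually to within 0.9 kcal/mol, as far as that span reaches from the median; what the margin covers is the shift's spread among the counted steps, not the error of either level. Applied to this step, the rule turns -10.8 kcal/mol into -9.6 kcal/mol (plus 1.2 kcal/mol); at ωB97M-V/def2-TZVP the calculation gives -8.9 kcal/mol; the difference, 0.7 kcal/mol, is inside the margin; a step beyond the span's end nearer the median can still lie inside the margin, which is the span's longer side.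

How often such an estimate holds was counted on some computed cases of the class; for further cases it may hold less often.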